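`CCC[C-:1]([C:3](C)=[CH2:8])[N+:2](C)=[CH2:7]>>CCC[C:1]1=[C:3](C)[CH2:8][CH2:7][N:2]1C`

`C[C:3](=[CH2:8])[C-:1](c1ccc(Br)cc1)[N+:2](C)=[CH2:7]>>C[C:3]1=[C:1](c2ccc(Br)cc2)[N:2](C)[CH2:7][CH2:8]1`

As drawn, from left to right, either reaction is a 1,5-electrocyclisation of a C-vinyl azomethine ylide.

Both reactions share one reacting chain of five atoms, running C7, N2, C1, C3, C8, and both reactants carry a methyl group on N2 and another on C3. N2 bears the formal positive charge and is double-bonded to the methylene end C7. C1 bears the formal negative charge and is singly bonded to N2 and C3. C3 is double-bonded to the other methylene end, C8. The reaction joins the two ends of the chain: the C7-C8 bond forms and closes the ring, and no bond breaks as drawn. In the same step, N2-C7 drops to a single bond, C3-C8 drops to a single bond, and C1-C3 rises to a double bond. The one group that is changed stands on C1. The propyl member has a straight three-carbon chain there; the 4-bromophenyl member has a benzene ring with bromine at the ring position opposite C1. C1 is one end of the C1-C3 bond, and two bonds separate it from each of C7 and C8. Each product is a neutral cyclic enamine, a five-membered ring of N2, C1, C3, C8 and C7, with the changed group on C1 of the C1-C3 double bond.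

Either member's barrier starts from the reactant at its lowest located minimum; the barriers are given at B3LYP-D3(BJ)/def2-SVP, in the gas phase, all of them; each structure is optimised at B3LYP-D3(BJ)/def2-SVP, and the harmonic frequencies are computed on it at the same level; at 1.0 kcal/mol or less a gap counts as too close to call; a zero-point-corrected energy holds the electronic energy and the zero-point energy of the harmonic vibrations.

In electronic energy one finds a barrier of 8.8 kcal/mol for the propyl member and of 11.1 kcal/mol for the 4-bromophenyl member: the propyl member has the lower barrier, by 2.3 kcal/mol.

For the propyl member the barrier in the zero-point-corrected energy is 8.6 kcal/mol, for the 4-bromophenyl member it is 11.0 kcal/mol, a gap of 2.4 kcal/mol with the propyl member as the lower.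

Going from electronic energy to the zero-point-corrected energy, the barrier of the propyl member moves by -0.2 kcal/mol, that of the 4-bromophenyl member by -0.1 kcal/mol; the gap, the 4-bromophenyl member's barrier less the propyl member's, goes from +2.3 kcal/mol to +2.4 kcal/mol: a move of 0.1 kcal/mol.

Among 154 counted pairs that 112 reactions of the class form, 0.2 kcal/mol is the median size of a barrier's move and 0.1 kcal/mol that of a gap's; eight of ten gaps move by 0.3 kcal/mol or less; taken over the 79 pairs whose gap is called in electronic energy: the same order in the zero-point-corrected energy in 78, the other order in none, too close to call in 1; the class's count takes in this pair too.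

When a further pair of the class is taken up, the gap in electronic energy carries over to the zero-point-corrected energy as it is, within 0.3 kcal/mol in eight cases of ten; a barrier by itself moves by 0.2 kcal/mol in the median, at least twice as far as a gap (0.1 kcal/mol); none of these numbers says how accurate the harmonic treatment is.

This pair's own move of the gap, 0.1 kcal/mol, lies within the 0.3 kcal/mol that covers eight cases of ten; the propyl member has the lower barrier in electronic energy and in the zero-point-corrected energy alike: the order holds.

How often such an estimate holds was counted on some computed cases of the class; for further cases it may hold less often.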